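How much does it cost to open this four-membered ring?

The step as drawn: `c1cc([C@H:2]2[N:4]=[CH:8][CH2:1]2)ccn1>>c1cc(/[CH:2]=[N:4]\[CH:8]=[CH2:1])ccn1`.

As drawn, from left to right, this step is a four-electron ring opening of a 1-azetine.

Note to self: read the structures properly before touching any numbers. The reactant `[CH:8]1=[N:4][C@H:2](c2ccncc2)[CH2:1]1` has a four-membered ring. Going round it: C2 is bonded to N4 and C1, N4 is double bonded to C8, and C8 is bonded to C1. The pyridine ring sits on C2, which also keeps one hydrogen. C8 has one hydrogen and C1 has two, and N4 has none. In the product `[CH2:1]=[CH:8]/[N:4]=[CH:2]\c1ccncc1` the ring is gone and an open chain runs from the pyridine ring through C2, N4 and C8 to the methylene end at C1.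

Bookkeeping: one bond breaks, C1-C2, and no pair of separate atoms gets a new bond. C1-C8 rises to a double bond. N4-C2 rises to a double bond. C8-N4 drops to a single bond.

For what comes next, by bond order is meant the Wiberg bond order in the IAO basis, by charge the IAO charge, at B3LYP-D3(BJ)/def2-SVP. How long is the breaking bond at the saddle point, and how far have all four bonds moved by then?

The ring bond begins with a C1-C2 distance of 1.57 Å at the reactant end of the path, and the optimised saddle point has a C1-C2 distance of 2.16 Å at the transition state. That same structure shows a C1-C2 bond order of 0.53, and C1-C2 has made 47% of its change in bond order. The other three bonds stand at a C1-C8 bond order of 1.32, an N4-C2 bond order of 1.31 and a C8-N4 bond order of 1.61.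

Does charge pile up at either end of the breaking bond? C1 carries -0.29 e on C1 at the reactant end of the path and -0.33 e on C1 at the transition state. C2, the carbon with the pyridine ring, carries 0.01 e on C2 at the reactant end of the path and 0.05 e on C2 at the transition state.

Where does this point lie between the two ends? In the calculation, the transition state is central, and the path runs in one stage.

Now the cost itself. Convention for the energies: unless something else is named, an energy here is a free energy (harmonic, 1 atm) at PBE0-D3(BJ)/def2-TZVP on geometries from B3LYP-D3(BJ)/def2-SVP in the gas phase, and a barrier is counted from the minimum at the reactant end of the path. The ring opening faces, in the calculation, a barrier of 35.3 kcal/mol in free energy (harmonic, 1 atm) above the minimum at the reactant end of the path at PBE0-D3(BJ)/def2-TZVP//B3LYP-D3(BJ)/def2-SVP in the gas phase.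

And where does the step end? The computed step to the open chain has a reaction energy of -2.8 kcal/mol in free energy (harmonic, 1 atm) between the minima at the two ends of the path at PBE0-D3(BJ)/def2-TZVP//B3LYP-D3(BJ)/def2-SVP in the gas phase.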